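`CC(=O)[N-:4][N+:7](C)=[CH2:8].COC[CH:6]=[CH2:1]`

Reading the drawing: an acetyl group sits on N4, a methyl group sits on N7, C8 is a plain methylene end, and on the partner a methoxymethyl group sits on C6, next to the methylene end C1: `CC(=O)[N-:4][N+:7](C)=[CH2:8].COC[CH:6]=[CH2:1]>>COC[C@@H:6]1[CH2:8][N:7](C)[N:4](C(C)=O)[CH2:1]1`. The step drawn here, read from left to right, is a 1,3-dipolar cycloaddition of an azomethine imine to an alkene.

Okay, the two molecules. The left one is a three-atom unit N4, N7, C8 with a formal negative charge on N4, a formal positive charge on N7, and a double bond from N7 to C8; overall it is neutral. The right one is methyl allyl ether, with its alkene between C6 and C1. C8-C6 forms between the methylene end of the unit and the substituted alkene carbon. N4-C1 forms between the acylated nitrogen and the terminal alkene carbon. C8-N7 drops to a single bond. C6-C1 drops to a single bond. The product is a five-membered ring of two neighbouring nitrogens and three carbons, and both nitrogens are uncharged. C6 is a stereocentre there, flanked by the ring methylenes C8 and C1.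

The structures are the gas-phase ones throughout, and a solvent model is laid on them in single-point calculations; the level is B3LYP-D3(BJ)/def2-SVP throughout, and the kind of energy is electronic; barriers are heights above the separated molecules. From the gas phase to a conductor-like polarizable continuum model of acetonitrile this step's barrier goes from 5.2 kcal/mol to 8.0 kcal/mol, a shift of +2.8 kcal/mol with the change of medium. In the class as counted, 221 steps, the barrier shifts by a median of +3.0 kcal/mol, in eight of ten steps by +1.4 kcal/mol to +5.1 kcal/mol; this step is one of the counted; it lies within that span. Turning to a further step of this class, the barrier in the gas phase plus 3.0 kcal/mol serves as the estimate of the one in the conductor-like model of acetonitrile; the margin on that is 2.1 kcal/mol, the span's greatest distance from the median; that margin is on the change of medium alone; at 2.1 kcal/mol the margin is over half of the median's 3.0 kcal/mol: the rule says which way the barrier shifts rather than how far. Carried out on this step, the rule gives 5.2 kcal/mol plus 3.0 kcal/mol, that is 8.2 kcal/mol; computed in the conductor-like model of acetonitrile, the barrier is 8.0 kcal/mol, a distance of 0.2 kcal/mol, inside the margin; without the 3.0 kcal/mol of the rule the gap is 2.8 kcal/mol.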